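`[H]/N=[CH:3]\C.N=[C:9]=[N:2]C=O>>[H]/N=[C:9]([NH:2]C=O)/[C:3](C)=N/[H]`

Of the two nitrogen atoms of the carbodiimide unit, is the one that bears the formyl group most negative at the transition state of the three places?

As drawn, an imine of acetaldehyde meets a carbodiimide with a formyl group on one nitrogen. C9-C3 forms, N2-H3 forms and C3-H3 breaks, all in the same step, and the reacting atoms close a ring of four atoms at the transition state.

To name the two molecules, partner A is `[H]/N=[CH:3]\C`, which bears C3 and H3, and partner B is `N=[C:9]=[N:2]C=O`, which bears N2 and C9. In the calculation the reactant end of the path is one complex in which the two partners lie side by side.

Atom by atom, the IAO charge, at B3LYP-D3(BJ)/def2-SVP, in e at the reactant end of the path, then at the transition state, then at the product end: C3 0.07, 0.03, 0.18; H3 0.13, 0.32, 0.28; N2 -0.32, -0.45, -0.32; C9 0.38, 0.35, 0.23.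

N2 is the nitrogen between the formyl carbon and the central carbon of the carbodiimide, and N2 is more negative at the transition state than at either end of the path: by 0.13 e than at the reactant end, by 0.13 e than at the product end.

H3 is the hydrogen on the imine carbon of partner A, next to the methyl group; the largest shift toward positive charge among the named atoms on the way to the transition state is H3's: 0.19 e.

C3 and H3 both belong to the imine, and partner A as a whole bears a net charge of +0.29 e at the transition state: it has given up that much negative charge to the other partner.

The Wiberg bond orders (IAO basis, at B3LYP-D3(BJ)/def2-SVP) of the bonds that change, again at the reactant end of the path, the transition state and the product end: C9-C3 0.00, 0.48, 0.98; N2-H3 0.00, 0.26, 0.84; C3-H3 0.92, 0.41, 0.00; N2-C9 1.86, 1.27, 1.07.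

C3-H3 is the bond from the imine carbon to its hydrogen, N2-H3 the bond from that hydrogen to the formyl-bearing nitrogen; among the bonds that form or break the one furthest along at the transition state is C3-H3, which breaks, at 55% of its change in bond order; the one least far along is N2-H3, which forms, at 31%.

The Wiberg orders of an atom's own changing bonds, summed at the reactant end of the path, then at the transition state, then at the product end: N2 (N2-H3 and N2-C9): 1.86, 1.53, 1.91, with its lowest value at the transition state; H3 (N2-H3 and C3-H3): 0.92, 0.67, 0.84, with its lowest value at the transition state.

Of every 100 named atoms, in the steps computed for this set as this one was, that have two or more changing bonds and are more negative at the transition state than at either end of the path, the sum of these bonds' orders is lowest at the transition state, by 0.10 or more against both ends, in 95, neither lowest nor highest by that much in 5, and highest in 0; N2 is one of the 95 with the lowest sum at the transition state.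

For the passage of H3 from carbon to nitrogen while the two carbon atoms join, the calculation gives a barrier in electronic energy above the separated molecules at ωB97M-V/def2-TZVP//B3LYP-D3(BJ)/def2-SVP in the gas phase that comes to 66.0 kcal/mol.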